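`Fc1cc(F)cc([CH2:3][OH:8])c1.C[N:7]=[CH2:5]>>Fc1cc(F)cc([CH:3]=[O:8])c1.C[NH:7][CH3:5]`

`COC(OC)[CH2:3][OH:8].C[N:7]=[CH2:5]>>COC(OC)[CH:3]=[O:8].C[NH:7][CH3:5]`

The two reactions drawn here belong to one class: read from left to right, each is an uncatalysed transfer of two hydrogens from an alcohol to an imine.

One thing changes between the two drawings: the group on C3. In the 3,5-difluorophenyl member, C3 carries a benzene ring with two fluorines on it. In the dimethoxymethyl member, C3 carries a carbon with two methoxy groups and one hydrogen. Either way, C3 also holds H3 and the alcohol oxygen O8, and O8 holds H8. The partner is the same imine in both members, with its methylene end C5 doubly bonded to N7 and a methyl group on N7.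

Two bonds form, H3-C5 and H8-N7, and two bonds break, H3-C3 and O8-H8. H3 passes from carbon to carbon, and H8 passes from oxygen to nitrogen. C3-O8 rises to a double bond, and C5-N7 drops to a single bond. The changed group sits directly on C3, an atom that loses a bond to hydrogen. The fluorines or methoxy groups lie beyond the atom bonded to C3.

The 3,5-difluorophenyl member gives the aldehyde `[O:8]=[CH:3]c1cc(F)cc(F)c1`, and the dimethoxymethyl member gives the aldehyde `COC([CH:3]=[O:8])OC`. Both give the amine `C[NH:7][CH3:5]`, with the former H8 on N7 and the former H3 on C5.

All barriers here come from one level, B3LYP-D3(BJ)/def2-SVP, in the gas phase; which barrier is the lower is said only for gaps over 1.0 kcal/mol; both kinds of energy are computed on one set of geometries, optimised at B3LYP-D3(BJ)/def2-SVP, with the harmonic frequencies from there; the zero of both barriers is the separated molecules; zero-point-corrected means that the zero-point energy of the harmonic vibrations is added to the electronic energy.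

In electronic energy the barrier is 15.4 kcal/mol for the 3,5-difluorophenyl member and 18.2 kcal/mol for the dimethoxymethyl member; between the two lies a gap of 2.8 kcal/mol, the 3,5-difluorophenyl member being the lower.

In the zero-point-corrected energy, the 3,5-difluorophenyl member has a barrier of 13.4 kcal/mol and the dimethoxymethyl member one of 16.3 kcal/mol; the 3,5-difluorophenyl member's is the lower by 2.9 kcal/mol.

The change from electronic energy to the zero-point-corrected energy moves the 3,5-difluorophenyl member's barrier by -2.0 kcal/mol and the dimethoxymethyl member's by -1.9 kcal/mol; the gap, the dimethoxymethyl member's barrier less the 3,5-difluorophenyl member's, goes from +2.8 kcal/mol to +2.9 kcal/mol: a move of 0.1 kcal/mol.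

For the 192 pairs counted in this class, which 189 reactions make up, a gap moves by 0.2 kcal/mol in the median where a barrier moves by 1.6 kcal/mol (sizes alone), and by 0.6 kcal/mol or less in eight pairs of ten; 103 of the pairs have a gap that is called in electronic energy: in the zero-point-corrected energy the order is kept in 94 of these, turned round in none and too close to call in 9; this pair is one of those counted.

As for a further pair of this class, the gap in the zero-point-corrected energy is usually found within 0.6 kcal/mol of the gap in electronic energy; a single barrier is another matter: its median move, 1.6 kcal/mol, is at least twice the gap's, 0.2 kcal/mol; what is counted is what the change of the kind of energy does to a pair's gap, not the error of the harmonic treatment.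

Here the gap moves by 0.1 kcal/mol, which is within the allowance of 0.6 kcal/mol; the pair's order holds: the 3,5-difluorophenyl member has the lower barrier in electronic energy and in the zero-point-corrected energy.

How often such an estimate holds was counted on some computed cases of the class; for further cases it may hold less often.

Outside that comparison, on the same geometries, the more reliable ωB97M-V/def2-TZVP gives electronic barriers of 26.2 kcal/mol for the 3,5-difluorophenyl member and 29.1 kcal/mol for the dimethoxymethyl member.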